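The reactant `O=[c:4]1[o:1][c:3](-c2ccc(C3OCCO3)o2)[n:2][s:6]1` is built on a five-membered ring. The ring atoms are O1, C3, N2, S6 and C4. C4 stands between O1 and S6 and carries an exocyclic carbonyl oxygen, and C3 stands between O1 and N2 and carries a furan ring, whose far position bears a cyclic acetal. The labelled reaction is `O=[c:4]1[o:1][c:3](-c2ccc(C3OCCO3)o2)[n:2][s:6]1>>O=[C:4]=[O:1].c1cc([C:3]#[N+:2][S-:6])oc1C1OCCO1`. As drawn, from left to right, this step is a loss of carbon dioxide from a 1,3,4-oxathiazol-2-one to a nitrile sulfide. Two ring bonds break, C3-O1 and S6-C4. C4 departs with O1 and the carbonyl oxygen as carbon dioxide, while C3, N2 and S6 stay joined in a chain on the furan ring.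

From the structures one would expect the furan ring to spread the positive character building on C3 and N2. The forecaster reasoned that this conjugation should reduce the barrier compared with an alkyl group. The forecaster argued that the strong double bonds of carbon dioxide should drive the step, and it reasoned that the cost of a nitrile sulfide with a weak sulfur-nitrogen bond should offset them. The forecaster concluded that the step should be uphill in electronic energy.

The level is ωB97M-V/def2-TZVP//B3LYP-D3(BJ)/def2-SVP in the gas phase and the energies are given in electronic energy, unless something else is named; a barrier is counted from the reactant at its lowest located minimum. How high is the saddle point on this scale? The calculation finds a 43.1 kcal/mol barrier in electronic energy above the reactant at its lowest located minimum at ωB97M-V/def2-TZVP//B3LYP-D3(BJ)/def2-SVP in the gas phase. The blind forecast of 31.0 kcal/mol for the barrier in electronic energy above the reactant at its lowest located minimum at ωB97M-V/def2-TZVP//B3LYP-D3(BJ)/def2-SVP in the gas phase came out 12.1 kcal/mol too low.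

One saddle point carries several numbers once the level varies: on the geometries optimised at B3LYP-D3(BJ)/def2-SVP, the saddle point's and those of the minima on both sides, the barrier in electronic energy above the reactant at its lowest located minimum in the gas phase comes to 34.9 kcal/mol at B3LYP-D3(BJ)/def2-SVP, 35.8 kcal/mol at B3LYP/6-31G(d), 42.5 kcal/mol at PBE0-D3(BJ)/def2-TZVP, 41.9 kcal/mol at ωB97X-D/def2-SVP and 43.1 kcal/mol at ωB97M-V/def2-TZVP. Each comparison now starts from the level of the geometry itself. Taking the first of them, going from B3LYP-D3(BJ)/def2-SVP to B3LYP/6-31G(d)//B3LYP-D3(BJ)/def2-SVP, in electronic energy in the gas phase, moves the barrier, counted from the reactant at its lowest located minimum, by 0.9 kcal/mol, which counts as about the same. In the second comparison, going from B3LYP-D3(BJ)/def2-SVP to PBE0-D3(BJ)/def2-TZVP//B3LYP-D3(BJ)/def2-SVP, in electronic energy in the gas phase, raises the barrier, counted from the reactant at its lowest located minimum, by 7.6 kcal/mol. In the remaining comparison, going from B3LYP-D3(BJ)/def2-SVP to ωB97X-D/def2-SVP//B3LYP-D3(BJ)/def2-SVP, in electronic energy in the gas phase, raises the barrier, counted from the reactant at its lowest located minimum, by 7.0 kcal/mol.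

Where does the step lead? The path ends at a 17.6 kcal/mol reaction energy in electronic energy between the minima at the two ends of the path at ωB97M-V/def2-TZVP//B3LYP-D3(BJ)/def2-SVP in the gas phase. The same two minima give a 7.5 kcal/mol reaction energy in electronic energy between the minima at the two ends of the path at B3LYP-D3(BJ)/def2-SVP in the gas phase. The separate molecules give a 21.7 kcal/mol reaction energy in electronic energy between the separate, relaxed molecules of the two sides at ωB97M-V/def2-TZVP//B3LYP-D3(BJ)/def2-SVP in the gas phase. Turning to the products, the blind forecast of 7.0 kcal/mol for the reaction energy in electronic energy between the separate, relaxed molecules of the two sides at ωB97M-V/def2-TZVP//B3LYP-D3(BJ)/def2-SVP in the gas phase came out 14.7 kcal/mol too low.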